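`CC1(C)C[C@@H:5]2[CH:4]=[N:1][C@H:8]1[N:6]=[N:3]2>>CC1(C)C[CH:5]=[CH:4][N:1]=[CH:8]1.[N:3]#[N:6]`

`C[C@]1([Si](C)(C)C)C[C@H:5]2[CH:4]=[N:1][C@@H:8]1[N:6]=[N:3]2>>C[C@]1([Si](C)(C)C)C[CH:5]=[CH:4][N:1]=[CH:8]1.[N:3]#[N:6]`

The two reactions shown share their class: either one, taken from left to right as drawn, is a retro-Diels-Alder loss of dinitrogen from the bridged adduct of an azine and an alkene or allene.

The methyl member and the trimethylsilyl member share one skeleton and one set of bond changes. Each left-hand side is a single bicyclic molecule with the bridgehead carbons C5 and C8, linked by three bridges: C4 and N1 joined by a double bond, N3 and N6 joined by a double bond, and a third bridge of a methylene group and a quaternary carbon, with the methylene group on C5 and the quaternary carbon on C8. Each right-hand side has two molecules: a six-membered ring with one nitrogen atom, and dinitrogen. C5-N3 breaks and N6-C8 breaks. N3-N6 rises to a triple bond, that of the dinitrogen molecule. C5-C4 rises to a double bond, C8-N1 rises to a double bond, and N1-C4 drops to a single bond. The one changed group stands on the quaternary carbon: the methyl member has two methyl groups there, the trimethylsilyl member one methyl group and one trimethylsilyl group. On each side of both reactions, that carbon is bonded to C8 and separated from C5 by the methylene group, so the changed group sits next to C8 and further off from C5.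

A difference of 1.0 kcal/mol or less is too close to call; above that, the lower reaction energy is the more negative or less positive one; only the medium changes; the reaction energies stay electronic and at B3LYP-D3(BJ)/def2-SVP; in the solvent model no structure is relaxed again: reactants and products stand as optimised in the gas phase; a reaction energy is, for both members, the difference between the separate, relaxed molecules of the two sides, left-hand side subtracted from right-hand side. Taken in the gas phase, the reaction energy is -30.3 kcal/mol in the methyl member's case and -31.5 kcal/mol in the trimethylsilyl member's; the trimethylsilyl member's reaction energy is the lower of the two, by 1.2 kcal/mol. The reaction energies in a conductor-like polarizable continuum model of acetonitrile are -27.6 kcal/mol (the methyl member) and -29.1 kcal/mol (the trimethylsilyl member): the trimethylsilyl member is lower in reaction energy by 1.5 kcal/mol. Subtracting the methyl member's reaction energy from the trimethylsilyl member's gives the energy of a formal exchange: the trimethylsilyl member's reaction forwards, the methyl member's backwards. From the gas phase to the conductor-like model of acetonitrile, +2.7 kcal/mol is the shift of the methyl member's reaction energy and +2.4 kcal/mol that of the trimethylsilyl member's: the difference goes from -1.2 kcal/mol to -1.5 kcal/mol, a change of 0.3 kcal/mol. For this class the count runs over 416 pairs, which draw on 385 reactions: the median sizes are 2.4 kcal/mol for the shift of a reaction energy and 0.3 kcal/mol for the change of a difference; in eight pairs out of ten the change stays at 0.7 kcal/mol or less; for the 191 pairs that can be ranked in the gas phase, the ranking in the conductor-like model of acetonitrile is the same in 157, reversed in none and too close to call in 34; this pair is one of the pairs counted for the class. For a pair of the class that was not counted, carry the difference in the gas phase over unchanged; eight times out of ten the difference in the conductor-like model of acetonitrile lies within 0.7 kcal/mol of that; of the 191 ranked pairs the ranking survives in 157; a difference changes by 0.3 kcal/mol in the median, a reaction energy on its own shifts by 2.4 kcal/mol: at least twice as much; what is measured is the change of medium, not the error of the continuum model. The rule, applied to this pair, misses by 0.3 kcal/mol, within the 0.7 kcal/mol allowed; the ranking is the same both times: the trimethylsilyl member lies lower in the gas phase and in the conductor-like model of acetonitrile.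

How often such an estimate holds was counted on some computed cases of the class; for further cases it may hold less often.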